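Let us draw the two molecules side by side and label only the atoms that react. On the left we have `Clc1ccc([N:5]=[N+:3]=[N-:9])cc1`. Its three nitrogens form a chain: N5 carries the para-chlorophenyl ring, N3 stands in the middle with the formal positive charge, and N9 is the bare end with the formal negative charge. The chlorine is bonded para to N5 and takes part in no bond change. On the right we have `C[C:4]#[CH:7]`. Its triple bond joins C4, which bears the methyl group, to C7, which bears hydrogen. So each molecule has one reacting end with a group on it and one end without.

Two new bonds have to form, one at each end of the nitrogen chain, and they close a five-membered ring. No atom leaves. That gives us a fork, and we name each branch by what meets what. In one pairing N5 bonds to C7 and N9 bonds to C4, and we reach `C[c:4]1[cH:7][n:5](-c2ccc(Cl)cc2)[n:3][n:9]1`; this is the substituted carbon at terminal nitrogen path. In the other pairing N5 bonds to C4 and N9 bonds to C7, and we reach `Cc1cnnn1-c1ccc(Cl)cc1`; this is the substituted carbon at substituted nitrogen path. Both rings hold the same atoms. The two products differ in one thing: whether the methyl-bearing ring carbon is bonded to the aryl-bearing nitrogen. In the second product it is, and in the first it is not.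

What might the structures alone tell us about the fork? The forecaster reasoned, mistakenly, that N9 would act as the nucleophilic end of the azide and that N5 would act as the electrophilic end; in an azide the substituted nitrogen is the nucleophilic end and the terminal nitrogen is the electrophilic one. The forecaster reasoned that the methyl group would push electron density toward C7, and that the empty orbital would be weighted toward C4. From that mistaken view of the azide, the forecaster argued that N9 with C4 and N5 with C7 would be the matched pairings. The forecaster thought that the rival pairing would force the methyl-bearing carbon toward the aryl-bearing nitrogen. The forecaster expected that the substituted carbon at terminal nitrogen path would have the lower barrier.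

Unless something else is named, barriers are counted from the separated molecules and given in electronic energy, in the gas phase, at ωB97M-V/def2-TZVP//B3LYP-D3(BJ)/def2-SVP. The blind forecast that the substituted carbon at terminal nitrogen path would have the lower barrier does not hold: the barrier in electronic energy above the separated molecules at ωB97M-V/def2-TZVP//B3LYP-D3(BJ)/def2-SVP in the gas phase on the substituted carbon at terminal nitrogen path, 20.9 kcal/mol, and that on the substituted carbon at substituted nitrogen path, 20.2 kcal/mol, are about the same.

Now we go to the saddle points themselves. Each one has the same four atoms to watch, N5, N9, C4 and C7, and the pairing is what differs. We begin with the pairing that joins the methyl-bearing carbon to the bare nitrogen end. Its saddle point has 2.21 Å for N5-C7 and 2.15 Å for N9-C4 at the transition state of the substituted carbon at terminal nitrogen path. Next comes the pairing in which the methyl-bearing carbon meets the aryl-bearing nitrogen, and there the optimised structure has 2.29 Å for N5-C4 and 2.08 Å for N9-C7 at the transition state of the substituted carbon at substituted nitrogen path.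

Let us put the two saddle points side by side in energy. The barrier in electronic energy above the separated molecules at ωB97M-V/def2-TZVP//B3LYP-D3(BJ)/def2-SVP in the gas phase of the substituted carbon at substituted nitrogen path and that of the substituted carbon at terminal nitrogen path lie 0.7 kcal/mol apart, which counts as about the same. The substituted carbon at substituted nitrogen path and the substituted carbon at terminal nitrogen path lie too close to name a winner.

What can we say about the two structures beyond their energies? How far has each path come? The bond orders are of Wiberg's kind, in the IAO basis and the charges are IAO charges, at B3LYP-D3(BJ)/def2-SVP. The transition state is early in both paths. N9-C4 and N5-C7 are about equally far along at the transition state of the substituted carbon at terminal nitrogen path.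

Then the charges on the atoms that meet, one atom at a time. The charge on N9 at the transition state of the substituted carbon at terminal nitrogen path, -0.15 e, and that at the transition state of the substituted carbon at substituted nitrogen path, -0.13 e, are about the same. At C7 the calculation has a charge of -0.20 e on C7 at the transition state of the substituted carbon at terminal nitrogen path, and across the fork a charge of -0.22 e on C7 at the transition state of the substituted carbon at substituted nitrogen path. At C4 we read a charge of -0.02 e on C4 at the transition state of the substituted carbon at terminal nitrogen path, and across the fork a charge of 0.02 e on C4 at the transition state of the substituted carbon at substituted nitrogen path. At N5 the computed values are a charge of -0.18 e on N5 at the transition state of the substituted carbon at terminal nitrogen path and a charge of -0.20 e on N5 at the transition state of the substituted carbon at substituted nitrogen path.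

What about the end of each path, the two finished rings? The reaction energy in electronic energy between the separate, relaxed molecules of the two sides at ωB97M-V/def2-TZVP//B3LYP-D3(BJ)/def2-SVP in the gas phase on the substituted carbon at terminal nitrogen path, -70.8 kcal/mol, and that on the substituted carbon at substituted nitrogen path, -70.3 kcal/mol, are about the same.

One comparison of the two barriers remains, and we write it on the board beside the gap we already have. The barrier in electronic energy above the separated molecules at B3LYP-D3(BJ)/def2-SVP in the gas phase on the substituted carbon at terminal nitrogen path, 15.1 kcal/mol, and that on the substituted carbon at substituted nitrogen path, 14.3 kcal/mol, are about the same.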